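`C[Si:3](C)(C)[CH2:8][C:1](C1CC1)=[O:4]>>C[Si:3](C)(C)[O:4][C:1](C1CC1)=[CH2:8]`

`C[Si:3](C)(C)[CH2:8][C:1](c1ccccc1Cl)=[O:4]>>C[Si:3](C)(C)[O:4][C:1](c1ccccc1Cl)=[CH2:8]`

Read from left to right, both reactions drawn here are of one class: each is a 1,3-shift of a silyl group from carbon to oxygen.

The single change between the two structures is the group on C1: a cyclopropyl group in the cyclopropyl member, a 2-chlorophenyl group in the 2-chlorophenyl member. In the 2-chlorophenyl member, the chlorine stands on the ring carbon adjacent to the ring carbon bonded to C1. Everything else in the two reactants is the same. Each is a ketone with C1 as its carbonyl carbon, doubly bonded to O4 and singly bonded to the methylene carbon C8. C8 carries a trimethylsilyl group through Si3, whose three methyl groups stay on silicon throughout. In both reactions the Si3-O4 bond forms and the Si3-C8 bond breaks. As drawn, C1-O4 drops to a single bond and C8-C1 rises to a double bond. The changed group therefore sits on C1, an atom that neither forms nor breaks a bond to silicon, and C1 is directly bonded to both O4 and C8, the two atoms that exchange Si3. Each product is a silyl enol ether: O4 bears the trimethylsilyl group and links it to C1, which still carries the changed group, and C8 is a methylene end.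

The energies at both levels rest on the geometries optimised at B3LYP-D3(BJ)/def2-SVP; gaps of 1.0 kcal/mol or less are left uncalled; every barrier below is an electronic energy in the gas phase; for either member a barrier is the height above the reactant at its lowest located minimum.

At B3LYP/def2-SVP one finds a barrier of 33.8 kcal/mol for the cyclopropyl member and of 31.3 kcal/mol for the 2-chlorophenyl member; the 2-chlorophenyl member's is the lower by 2.5 kcal/mol.

The cyclopropyl member's barrier stands at 34.1 kcal/mol and the 2-chlorophenyl member's at 33.8 kcal/mol at B3LYP-D3(BJ)/def2-SVP; at 0.3 kcal/mol apart the two are too close to call.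

Going from B3LYP/def2-SVP to B3LYP-D3(BJ)/def2-SVP, the barrier of the cyclopropyl member moves by +0.3 kcal/mol, that of the 2-chlorophenyl member by +2.5 kcal/mol; with its sign, as the 2-chlorophenyl member's barrier less the cyclopropyl member's, the gap reads -2.5 kcal/mol and then -0.3 kcal/mol: a move of 2.2 kcal/mol.

Across 196 counted pairs of 185 reactions in this class, a single barrier moves by a median of 0.7 kcal/mol, the gap of a pair by a median of 0.5 kcal/mol, signs left aside; eight of ten gaps keep within 1.2 kcal/mol; 139 of the pairs have a gap that is called at B3LYP/def2-SVP: at B3LYP-D3(BJ)/def2-SVP the order is kept in 109 of these, turned round in 2 and too close to call in 28; this pair is among those counted.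

With a further pair of the class in view, the gap at B3LYP/def2-SVP carries over to B3LYP-D3(BJ)/def2-SVP as it is, within 1.2 kcal/mol in eight cases of ten; against a gap's 0.5 kcal/mol, a barrier's own median move is 0.7 kcal/mol: more, but not twice as much; how true either level is lies outside these numbers.

This pair's gap moves by 2.2 kcal/mol, beyond the 1.2 kcal/mol that eight of ten keep; and the order that is called at B3LYP/def2-SVP cannot be called at B3LYP-D3(BJ)/def2-SVP.

How often such an estimate holds was counted on some computed cases of the class; for further cases it may hold less often.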